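Start with the two partners as drawn. In `C[CH:6]=[N+:5]=[N-:4]` the diazo carbon C6 carries a methyl group and one hydrogen, and the chain runs on through N5 to the end nitrogen N4. In `[CH:7]#[C:3]B(OC)OC` the alkyne carbon C3 carries a boron atom with two methoxy groups on it, and the other alkyne carbon, C7, carries a hydrogen. The step drawn here, read from left to right, is a 1,3-dipolar cycloaddition of a diazo compound to an alkyne. The product `COB(OC)[C:3]1=[CH:7][N:4]=[N:5][C@@H:6]1C` is a five-membered ring. The C6-C3 bond forms and the N4-C7 bond forms in the same step, C6-N5 drops to a single bond, and C3-C7 drops to a double bond. The boron group stays on C3, which now sits in the ring next to C6, and C6 keeps its methyl group.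

At the saddle point of this step, the reacting atoms C3, C7, N4, N5 and C6 form a ring of five atoms. That saddle point and the minima on both sides were optimised at B3LYP-D3(BJ)/def2-SVP, and every other level here is a single point on those geometries. A barrier quoted in a paper always comes with a level attached. How high is it at the level of the geometry? And how far does the number shift when the energy is taken at another level on those structures?

The level is B3LYP-D3(BJ)/def2-SVP in the gas phase and the energies are given in electronic energy, unless something else is named; a barrier is counted from the complex of the two partners. The geometry's own level carries a dispersion term, and at B3LYP-D3(BJ)/def2-SVP, in electronic energy, the D3(BJ) dispersion term lowers the barrier, counted from the complex of the two partners, by 1.2 kcal/mol. For the next level, going from B3LYP-D3(BJ)/def2-SVP to M06-2X/6-311+G(d,p)//B3LYP-D3(BJ)/def2-SVP, in electronic energy in the gas phase, raises the barrier, counted from the complex of the two partners, by 2.3 kcal/mol. The remaining level comes next: going from B3LYP-D3(BJ)/def2-SVP to ωB97X-D/def2-TZVP//B3LYP-D3(BJ)/def2-SVP, in electronic energy in the gas phase, raises the barrier, counted from the complex of the two partners, by 3.4 kcal/mol.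

With the shifts in hand, anyone quoting this step needs the barriers themselves. How high is the barrier at each level? With the saddle point and the minima on both sides kept as optimised at B3LYP-D3(BJ)/def2-SVP, the barrier in electronic energy above the complex of the two partners in the gas phase comes to 15.7 kcal/mol at B3LYP-D3(BJ)/def2-SVP, 17.0 kcal/mol at B3LYP/def2-SVP, 18.0 kcal/mol at M06-2X/6-311+G(d,p) and 19.1 kcal/mol at ωB97X-D/def2-TZVP.

The other end of the path is the ring itself, and the same four levels apply there. What does each level give for the whole step? At the geometry's own level the calculation has a reaction energy in electronic energy between the minima at the two ends of the path at B3LYP-D3(BJ)/def2-SVP in the gas phase that comes to -45.7 kcal/mol. Next comes a reaction energy in electronic energy between the minima at the two ends of the path at B3LYP/def2-SVP//B3LYP-D3(BJ)/def2-SVP in the gas phase that comes to -45.1 kcal/mol. Beside it stands a reaction energy in electronic energy between the minima at the two ends of the path at M06-2X/6-311+G(d,p)//B3LYP-D3(BJ)/def2-SVP in the gas phase that comes to -47.2 kcal/mol. The fourth level gives a reaction energy in electronic energy between the minima at the two ends of the path at ωB97X-D/def2-TZVP//B3LYP-D3(BJ)/def2-SVP in the gas phase that comes to -49.1 kcal/mol.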